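I start from the drawing: `C[C:9]1=[CH:6][C@H:7](C)[C:1](=[O:8])[CH2:4]1>>C[C:9](/[CH:6]=[CH:7]\C)=[CH2:4].[C-:1]#[O+:8]`. C1 is the carbonyl carbon and carries O8. On one side of it sits C7, which bears a methyl group and one hydrogen. On the other side sits C4, a methylene. C4 is joined to C9, which bears the second methyl group and a double bond to C6. The ring has five atoms, and C1 is the one with oxygen on it. The right side shows an open chain with two double bonds, and carbon monoxide. So C7-C1 breaks and C4-C1 breaks. C1 leaves the ring with O8. C7-C6 rises to a double bond, C9-C4 rises to a double bond, C1-O8 rises to a triple bond, and C6-C9 drops to a single bond.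

The step drawn here, read from left to right, is a cheletropic loss of carbon monoxide from a cyclic ketone to a diene.

Now I need the structures behind the numbers. The saddle point and the minima on both sides were optimised at B3LYP-D3(BJ)/def2-SVP in the gas phase. How high is that saddle point? How far does its height differ from level to level? What follows is electronic energy at B3LYP-D3(BJ)/def2-SVP in the gas phase wherever nothing else is named, with each barrier counted from the reactant at its lowest located minimum. For the step as drawn, the calculation finds a 57.5 kcal/mol barrier in electronic energy above the reactant at its lowest located minimum at B3LYP-D3(BJ)/def2-SVP in the gas phase.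

I keep those structures and change the level. Next comes B3LYP-D3(BJ)/6-31G(d), as a single point. Here I get a 55.7 kcal/mol barrier in electronic energy above the reactant at its lowest located minimum at B3LYP-D3(BJ)/6-31G(d)//B3LYP-D3(BJ)/def2-SVP in the gas phase. Now I go to M06-2X/6-311+G(d,p), again as a single point. This one delivers a 58.1 kcal/mol barrier in electronic energy above the reactant at its lowest located minimum at M06-2X/6-311+G(d,p)//B3LYP-D3(BJ)/def2-SVP in the gas phase.

What about the two sides of the step on their own? I take the same three levels in the same order. I begin where the structures came from, and I write down a reaction energy in electronic energy between the separate, relaxed molecules of the two sides at B3LYP-D3(BJ)/def2-SVP in the gas phase that comes to 32.1 kcal/mol. Then I note a reaction energy in electronic energy between the separate, relaxed molecules of the two sides at B3LYP-D3(BJ)/6-31G(d)//B3LYP-D3(BJ)/def2-SVP in the gas phase that comes to 31.8 kcal/mol. Then comes a reaction energy in electronic energy between the separate, relaxed molecules of the two sides at M06-2X/6-311+G(d,p)//B3LYP-D3(BJ)/def2-SVP in the gas phase that comes to 27.4 kcal/mol.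

Now I go back to the barriers. How far does the first single point stand from where I began? Set against B3LYP-D3(BJ)/def2-SVP, B3LYP-D3(BJ)/6-31G(d)//B3LYP-D3(BJ)/def2-SVP lowers the barrier, counted from the reactant at its lowest located minimum, by 1.8 kcal/mol, both in electronic energy in the gas phase. And the other one? Set against B3LYP-D3(BJ)/def2-SVP, M06-2X/6-311+G(d,p)//B3LYP-D3(BJ)/def2-SVP moves the barrier, counted from the reactant at its lowest located minimum, by 0.6 kcal/mol, which counts as about the same, both in electronic energy in the gas phase.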